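Look at the groups on and next to the reacting atoms in this reaction: `C/[CH:4]=[CH:2]/O[N:5](C)[C:1](N)=O>>C[CH:4]([C:1](N)=O)[CH:2]1O[N:5]1C`. What changes in this step is this: a carbon-carbon bond forms, a carbon-nitrogen bond forms, a carbon-nitrogen bond breaks and a carbon-carbon double bond becomes a single bond; the class of this step holds steps that start from one molecule, taken from two public data sets and computed anew, that share one pattern of such changes with it. Membership goes by the changing bonds and by which of them share an atom, not by what else the molecule bears; the largest member has 10 non-hydrogen atoms. What do you have at the alkene? C4 and C2 are its two carbons, joined by the double bond; C4 bears a methyl group and a hydrogen, and C2 bears a hydrogen and an oxygen. Where does that oxygen lead? Straight to N5, which carries a methyl group as well and is bonded to C1. And what is C1? It is a carbonyl carbon with an amino group on it, so C1 and N5 make up a urea unit, at the end of an open chain with no ring anywhere in the reactant. Now, which bonds change between these labelled atoms? N5-C1 breaks, C1-C4 forms, N5-C2 forms, and C2-C4 drops to a single bond. What is new in the product, then? You get a ring of three atoms, made of C2, the oxygen and N5, and C2 is now a ring carbon carrying C4. C4 has taken on the carbonyl carbon C1, which with its amino group is now a primary amide on that carbon, alongside the methyl group and the hydrogen. Gas phase, electronic energies, barriers from the minimum at the reactant end of the path; the geometries come from B3LYP-D3(BJ)/def2-SVP. 74.4 kcal/mol at M06-2X/def2-TZVP, 74.0 kcal/mol at ωB97M-V/def2-TZVP: this step's barrier moves by -0.4 kcal/mol between the two. Among the 182 steps of its class computed alike the median move is -1.1 kcal/mol; between -2.2 kcal/mol and -0.2 kcal/mol lie eight of ten: this step lies inside that span. Take the barrier at M06-2X/def2-TZVP of a next step computed alike and add the median of its class; the barrier at ωB97M-V/def2-TZVP should lie within 1.1 kcal/mol of that: eight of ten or more of the counted steps lay inside. On this step itself the barrier at M06-2X/def2-TZVP lies 0.4 kcal/mol from the one at ωB97M-V/def2-TZVP; the median added brings it to 73.3 kcal/mol, 0.7 kcal/mol away: within the allowance; on this step the median added makes the miss larger, not smaller. This step is one of the 182 steps counted.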